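An indole, a benzene ring fused to a five-membered ring, forms the core of case A, `Cn1c2ccc(O)cc2[cH:4][c:2]1[C:3](=[O:1])[N:7]([c:5]1ccccc1)[CH3:6]`. A methyl group sits on the ring nitrogen and a hydroxy group on the benzene ring. The ring carbon C2 carries the carbonyl carbon C3, and N7 holds a phenyl ring through C5 besides the methyl carbon C6. Case B, `O=C(NCc1ccc(F)cc1)c1c[n:11]n2c(-c3ccc[cH:8][c:12]3[NH:13][C:10](=[O:9])[c:14]3c(Cl)cc(Cl)cc3Cl)ccnc12`, is built on a five-membered ring with two adjacent nitrogens, N11 among them, fused to a six-membered ring along a bond between a nitrogen and a carbon. The five-membered ring also carries an amide whose nitrogen leads to a fluorobenzyl group, and the six-membered ring carries a benzene ring. C12 of that benzene ring, next to the ring-to-ring bond, holds N13, which bears H13 and the carbonyl carbon C10; C10-C14 leads to a trichlorophenyl ring.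

The step, each time, is a rotation about the carbon-nitrogen bond in an N-aryl amide. In both drawings the axis joins a carbonyl carbon to a nitrogen that bears an aromatic ring, and the carbonyl carbon carries an aromatic ring of its own. Both energies and geometries are those of OrbMol v2, a neural network potential. The drawings part at the nitrogen: N7 carries a methyl group and a phenyl ring, whereas N13 carries a hydrogen and a benzene ring that holds the fused rings at its neighbouring carbon. On the carbonyl side, C3 meets the indole at a ring carbon beside the ring nitrogen, whereas C14 has a chlorine on each neighbouring ring carbon. Case B alone places a nitrogen, N11, within reach of N13-H13. These molecules differ in more than the groups next to the axis.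

The account begins with the tertiary amide of the pair. In the form it leaves C6 of case A stands on the side of O1, and in the form it reaches C5 does. The torsion angle O1-C3-N7-C6 of case A goes from about 5° in the form it leaves to 69° in the transition structure and to about 155° in the form it reaches. At the transition state C6 and C5 of case A straddle the carbonyl plane and lean toward O1. In the form it leaves C3-N7 of case A is 1.37 Å, at the saddle point 1.45 Å, in the form it reaches 1.38 Å. At the saddle point the sum of the three bond angles at N7 of case A comes to about 345°; it is 358° in the form it leaves and 358° in the form it reaches. C3-C2 of case A is 1.49 Å in the form it leaves, 1.46 Å at the saddle and 1.49 Å in the form it reaches. The group joined through C3-C2 of case A turns as well: the departure from flat about C3-C2 of case A goes from about 35° in the form it leaves to about 5° in the transition structure and to about 45° in the form it reaches. The group joined through N7-C5 of case A turns as well. OrbMol v2 stands in for ωB97M-V/def2-TZVPD.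

The secondary amide runs through the same sequence of points. In the form it leaves C12 of case B stands on the side of O9, and in the form it reaches H13 does. The torsion O9-C10-N13-H13 of case B is about -175° in the form it leaves, 67° at the transition state and about -5° in the form it reaches. At the transition state the torsion angle O9-C10-N13-C12 of case B comes to -59°; it is about -5° in the form it leaves and about -160° in the form it reaches. At the saddle point C12 and H13 of case B straddle the carbonyl plane and lean toward O9. C10-N13 of case B reads 1.45 Å at the transition state, against 1.36 Å in the form it leaves and 1.37 Å in the form it reaches. The sum of the three bond angles at N13 of case B reads about 335° at the saddle, against 360° in the form it leaves and 356° in the form it reaches. At the transition state C10-O9 of case B comes to 1.20 Å; it is 1.21 Å in the form it leaves and 1.21 Å in the form it reaches. In the form it leaves H13···N11 of case B is 2.0 Å, at the transition state 3.4 Å, in the form it reaches 3.2 Å. A turn about N13-C12 of case B comes with the motion: at the saddle point the departure from flat about N13-C12 of case B comes to about 80°; it is about 55° in the form it leaves and about 70° in the form it reaches. C10-C14 of case B turns as well on the way.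

The energies of both paths now follow, on one common footing. Barriers count from the first minimum, in gas-phase electronic energy. The computation finds an 11.3 kcal/mol barrier for case A and a barrier of 17.3 kcal/mol for case B. Each barrier comes from one starting conformer only. Counted from the start, the final form of case A is 3.8 kcal/mol higher. Counted from the start, the final form of case B is 4.8 kcal/mol higher. Those end points leave a return barrier of case A of 7.5 kcal/mol and a barrier of 12.5 kcal/mol for the way back of case B. Each molecule has a single computed saddle point here, and others may exist. Placed side by side, the forward crossings of the two axes give the final comparison. The barrier of case B is 6.0 kcal/mol higher than that of case A.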